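`CC[N:8]=[N+:3]=[N-:5].c1coc([C:2]#[CH:6])c1`

One position varies in this series: the group on N8 of the azide. Six groups are tried there: ethyl, vinyl, allyl, 4-cyanophenyl, isopropyl and methoxymethyl. The partner stays the same throughout: `[CH:6]#[C:2]c1ccco1`, an alkyne whose C2 carries a ring of five atoms with one oxygen, and whose C6 carries a hydrogen.

What do all six members share? The ethyl member shows it as drawn: `CC[N:8]=[N+:3]=[N-:5].c1coc([C:2]#[CH:6])c1>>CC[n:8]1[n:3][n:5][cH:6][c:2]1-c1ccco1`. The bonds drawn as forming are N8-C2 and N5-C6, and no bond is drawn as breaking. The new ring holds N8, N3, N5, C6 and C2, five atoms. In the product the oxygen-containing ring stands on C2, next to the N8 that carries the varied group.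

What differs, and where does it sit? In every member the varied group is bonded directly to N8, one of the atoms that takes up a new bond. Four members join N8 to a carbon with only single bonds: ethyl `CC[N:8]=[N+:3]=[N-:5]`, isopropyl `CC(C)[N:8]=[N+:3]=[N-:5]`, allyl `C=CC[N:8]=[N+:3]=[N-:5]` and methoxymethyl `COC[N:8]=[N+:3]=[N-:5]`. The allyl group has its double bond one carbon away from that position, and the methoxymethyl group has an oxygen on that carbon. Two members join N8 to an unsaturated carbon: vinyl `C=CN=[N+]=[N-]`, through a carbon of its double bond, and 4-cyanophenyl `N#Cc1ccc(N=[N+]=[N-])cc1`, through a ring carbon opposite the cyano group.

How high is the barrier in each case? Unless the sentence names something else, read every energy as electronic energy at ωB97M-V/def2-TZVP on geometries from B3LYP-D3(BJ)/def2-SVP in the gas phase and every barrier as measured from the separated molecules. Starting with two members from different groups, the barrier in electronic energy above the separated molecules at ωB97M-V/def2-TZVP//B3LYP-D3(BJ)/def2-SVP in the gas phase for the ethyl member, 18.0 kcal/mol, is lower than that for the vinyl member, 19.6 kcal/mol. For a second such pair, the barrier in electronic energy above the separated molecules at ωB97M-V/def2-TZVP//B3LYP-D3(BJ)/def2-SVP in the gas phase for the allyl member, 18.9 kcal/mol, and that for the 4-cyanophenyl member, 18.3 kcal/mol, are about the same. In the remaining pair, both from the first group, the barrier in electronic energy above the separated molecules at ωB97M-V/def2-TZVP//B3LYP-D3(BJ)/def2-SVP in the gas phase for the isopropyl member, 18.3 kcal/mol, and that for the methoxymethyl member, 17.6 kcal/mol, are about the same. The whole series spans a range of 2.0 kcal/mol between the lowest and the highest value of the barrier in electronic energy above the separated molecules at ωB97M-V/def2-TZVP//B3LYP-D3(BJ)/def2-SVP in the gas phase in the series.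

What happens to the reaction energy from member to member? For the two members with an unsaturated carbon on N8, the calculation has a reaction energy for the vinyl member of -71.1 kcal/mol in electronic energy between the separate, relaxed molecules of the two sides at ωB97M-V/def2-TZVP//B3LYP-D3(BJ)/def2-SVP in the gas phase, and a reaction energy for the 4-cyanophenyl member of -70.0 kcal/mol in electronic energy between the separate, relaxed molecules of the two sides at ωB97M-V/def2-TZVP//B3LYP-D3(BJ)/def2-SVP in the gas phase. The first group begins with a reaction energy for the ethyl member of -76.0 kcal/mol in electronic energy between the separate, relaxed molecules of the two sides at ωB97M-V/def2-TZVP//B3LYP-D3(BJ)/def2-SVP in the gas phase, and a reaction energy for the isopropyl member of -75.0 kcal/mol in electronic energy between the separate, relaxed molecules of the two sides at ωB97M-V/def2-TZVP//B3LYP-D3(BJ)/def2-SVP in the gas phase. It continues with a reaction energy for the allyl member of -75.6 kcal/mol in electronic energy between the separate, relaxed molecules of the two sides at ωB97M-V/def2-TZVP//B3LYP-D3(BJ)/def2-SVP in the gas phase, and a reaction energy for the methoxymethyl member of -76.2 kcal/mol in electronic energy between the separate, relaxed molecules of the two sides at ωB97M-V/def2-TZVP//B3LYP-D3(BJ)/def2-SVP in the gas phase.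

The next quantity belongs to the transition state itself. By bond order is meant the Wiberg bond order in the IAO basis, by charge the IAO charge, at B3LYP-D3(BJ)/def2-SVP. Where on the path does that point lie? In the calculation, the transition state is early in all six members.

Do the two new bonds have the same length there? Among the members of the first group, N5-C6 at the transition state of the ethyl member, 2.11 Å, is shorter than N8-C2, 2.26 Å, and N8-C2 at the transition state of the isopropyl member, 2.26 Å, is longer than N5-C6, 2.10 Å. The other two of that group complete the picture: N8-C2 at the transition state of the allyl member, 2.22 Å, is longer than N5-C6, 2.14 Å, and N8-C2 at the transition state of the methoxymethyl member, 2.23 Å, is longer than N5-C6, 2.12 Å. For the vinyl group on N8, N8-C2 at the transition state of the vinyl member, 2.26 Å, is longer than N5-C6, 2.09 Å.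

How do the two bonds compare in progress, as distinct from distance? The computed structures give this for five members. N5-C6 and N8-C2 are about equally far along at the transition state of the ethyl member, and N5-C6 and N8-C2 are about equally far along at the transition state of the isopropyl member. Likewise, N5-C6 and N8-C2 are about equally far along at the transition state of the allyl member, and N5-C6 and N8-C2 are about equally far along at the transition state of the methoxymethyl member. For the vinyl group, at the transition state of the vinyl member, N5-C6 and N8-C2 are about equally far along.

What of the aryl group on N8? In the optimised structure, N5-C6 at the transition state of the 4-cyanophenyl member, 2.03 Å, is shorter than N8-C2, 2.36 Å.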